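`C=[C:4]1[O:3][C:7](=O)[C@:1]1(C)C(F)F`

The question is what barrier this step has in two kinds of calculation on one set of geometries, whether it goes with its class, and what to allow for on a next step of that class. Read off the drawing, C1 carries a methyl group and a difluoromethyl group, C4 carries a methylene end and C7 carries a carbonyl oxygen: `C=[C:4]1[O:3][C:7](=O)[C@:1]1(C)C(F)F>>C=[C:4]=[O:3].C[C:1](C(F)F)=[C:7]=O`. The step drawn here, read from left to right, is a [2+2] cycloreversion of a 4-alkylidene beta-lactone to two ketenes. The reactant is one molecule, with a four-membered ring whose members run C1, C4, O3, C7 and back to C1. O3 is the ring oxygen and links C4 to C7; the ring is a cyclic ester, and C7 is its carbonyl carbon. C4 has its double bond outside the ring, to the methylene end, and C7 has its double bond outside the ring, to the carbonyl oxygen. C1 is the only saturated ring atom and the only stereocentre: its four neighbours are all carbons, namely C4, C7, the methyl carbon and the difluoromethyl carbon, which bears two fluorine atoms and one hydrogen. The ring atoms carry no hydrogen. Two ring bonds break, C1-C4 and C7-O3, and they are opposite sides of the ring. C1-C7 rises to a double bond, and O3-C4 rises to a double bond. No pair of atoms unbonded in the reactant becomes bonded, and the step splits one molecule into two. What is new in `C=[C:4]=[O:3]` is the double bond from C4 to O3, beside the double bond to the methylene end that C4 already had; what is new in `C[C:1](=[C:7]=O)C(F)F` is the double bond from C1 to C7, with the methyl and difluoromethyl groups still on C1, the carbonyl oxygen still on C7, and the stereocentre gone. On geometries from B3LYP-D3(BJ)/def2-SVP throughout: electronic energies in the gas phase, with barriers from the reactant at its lowest located minimum. The barrier of this step: 48.3 kcal/mol at B3LYP-D3(BJ)/def2-SVP; 43.9 kcal/mol at B3LYP-D3(BJ)/def2-TZVP; the move, -4.4 kcal/mol. Its class, 54 steps computed alike, has a median of -4.1 kcal/mol for that change, with eight of ten from -4.4 kcal/mol to -3.4 kcal/mol: this step lies at the lower edge of that span. In eight of ten or more of these steps the class's median, added to the barrier at B3LYP-D3(BJ)/def2-SVP, gave the barrier at B3LYP-D3(BJ)/def2-TZVP to within 0.7 kcal/mol: on a next step of the class computed alike allow for that much. This step's own sum, 44.2 kcal/mol, misses its barrier at B3LYP-D3(BJ)/def2-TZVP by 0.3 kcal/mol: within the allowance; without the median added the miss is 4.4 kcal/mol; this step is one of the 54 steps counted.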